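Two bonds have to be made in `CC(=O)[N-:4][N+:2](C)=[CH2:7].Fc1ccc([C:8]#[CH:6])cc1>>CC(=O)[N:4]1[N:2](C)[CH2:7][CH:6]=[C:8]1c1ccc(F)cc1`: C7-C6 and N4-C8. C7 is the methylene carbon, joined by a double bond to the cationic nitrogen N2, which also bears a methyl group. N4 is the anionic nitrogen, bonded to N2 and to an acetyl group. In the alkyne, C6 is the terminal carbon and carries a hydrogen, while C8 bears the fluorophenyl group. In the drawing, C7-N2 drops to a single bond, and C6-C8, triple in the alkyne, is double in the product. The formal charges on N2 and N4 are gone in the product. The methyl group on N2, the acetyl group on N4 and the fluorophenyl group on C8 all stay in place. The product ring is five-membered, with two adjacent nitrogens and a carbon-carbon double bond.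

As drawn, from left to right, this step is a 1,3-dipolar cycloaddition of an azomethine imine to an alkyne.

Bond orders are Wiberg bond orders in the IAO basis and charges are IAO charges. Unless something else is named, an energy here is an electronic energy at B3LYP-D3(BJ)/def2-SVP in the gas phase and a barrier is counted from the complex of the two partners.

Where does the transition state lie? The transition state is reached at 27% of the stretch of the path in which the bonds change. The atoms to look at there are the pair C7 and C6 and the pair N4 and C8. 27% of the way along the stretch of the path in which the bonds change, the electronic energy at B3LYP-D3(BJ)/def2-SVP in the gas phase lies 11.6 kcal/mol above the complex of the two partners; C7-C6 measures 2.14 Å (bond order 0.34), N4-C8 measures 2.57 Å (0.15). How high is the climb from the complex? The calculation puts it at a barrier of 11.6 kcal/mol above the complex of the two partners, in electronic energy at B3LYP-D3(BJ)/def2-SVP in the gas phase. Beside it stands a barrier of 15.0 kcal/mol above the complex of the two partners, in electronic energy at ωB97M-V/def2-TZVP//B3LYP-D3(BJ)/def2-SVP in the gas phase.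

Which of the two new bonds has come further at the transition state? At the transition state, N4-C8 is less advanced than C7-C6. How far have C7-C6 and N4-C8 come by then? Early or late is judged here by the bond orders: on average the two forming bonds have come 24% of their way at the transition state (early under 40%, late over 60%), which makes it early; the place on the way, in per cent of the stretch, is a second measure. Do C7-C6 and N4-C8 change together or one after the other? Along the path C7-C6 changes before N4-C8. Where does each of them reach the midpoint of its change? C7-C6 reaches half of its change at 34% of the stretch of the path in which the bonds change, and N4-C8 reaches half of its change at 68% of that stretch. Along the path the bonds change in one stage.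

Where along the stretch is the level of the complex regained, and how far have C7-C6 and N4-C8 come there? 51% of the way along the stretch of the path in which the bonds change, the electronic energy at B3LYP-D3(BJ)/def2-SVP in the gas phase lies 0.0 kcal/mol above the complex of the two partners; C7-C6 measures 1.64 Å (bond order 0.84), N4-C8 measures 2.38 Å (0.34). The pairs to look at once more are C7 with C6 and N4 with C8, now at the close of the stretch. 100% of the way along that stretch, the energy lies at -38.6 kcal/mol; C7-C6 measures 1.52 Å (bond order 1.00), N4-C8 measures 1.55 Å (0.96). The path goes on beyond the point at 100% of that stretch: the energy there is still 14.8 kcal/mol above the minimum at the product end of the path. The step has a reaction energy that comes to -53.4 kcal/mol between the minima at the two ends of the path, in electronic energy at B3LYP-D3(BJ)/def2-SVP in the gas phase.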